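`COC[CH2:3][CH2:1][O:6][C:4](C)=[O:2]`

What do I have on the page? C1 is a methylene carbon that carries O6 of the ester group. C3 stands next to C1. C3 bears H3 and a methoxymethyl group. C4 is the ester carbon, with O2 as its carbonyl oxygen and a methyl group as its third neighbour.

The step as drawn is `COC[CH2:3][CH2:1][O:6][C:4](C)=[O:2]>>COC[CH:3]=[CH2:1].C[C:4](=[O:6])[OH:2]`.

As drawn, from left to right, this step is an ester pyrolysis (syn elimination of an acid from a carboxylic or carbonic ester).

I commit to the drawn changes. H3-O2 forms. H3-C3 breaks. C1-O6 breaks. C3-C1 rises to a double bond. O6-C4 rises to a double bond. C4-O2 drops to a single bond. At the transition state the reacting atoms form a ring of six atoms.

Now I set down what a forecaster made of these structures. The forecaster reasoned that the methoxymethyl group would neither help nor hinder the transition state strongly. It reasoned that the barrier should be close to that of a simple primary ester. The forecaster thought that a carbon-oxygen bond and a carbon-hydrogen bond would have to loosen at the same time. The forecaster expected C1-O6 to change before H3-C3. It reasoned that the ester oxygen would leave readily and that C1 would tolerate positive charge. The forecaster reasoned that an endothermic step would place the saddle neither very early nor strongly product-like. So the transition state should be central. The forecaster expected one transition state and no intermediate plateau. The path should then run in one stage.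

Now I walk the path: what follows is electronic energy at B3LYP-D3(BJ)/def2-SVP in the gas phase wherever nothing else is named, with each barrier counted from the minimum at the reactant end of the path. By bond order is meant the Wiberg bond order in the IAO basis, by charge the IAO charge.

Where does the transition state lie? The transition state lies at 51% of the stretch of the path in which the bonds change. I watch H3-O2, H3-C3 and C1-O6 there: at 51% of the stretch of the path in which the bonds change the electronic energy at B3LYP-D3(BJ)/def2-SVP in the gas phase is 49.4 kcal/mol above the minimum at the reactant end of the path, with H3-O2 at 1.29 Å (bond order 0.38), H3-C3 at 1.34 Å (0.44), C1-O6 at 1.97 Å (0.39).

As for its position, the blind forecast that the transition state would be central holds: judged by how far the bond changes have come at the transition state, 53% on average (under 40% early, over 60% late), the transition state is central; the per cent of the stretch says where it lies on the way, which is another measure.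

How high is the saddle? The calculation gives a barrier in electronic energy above the minimum at the reactant end of the path at ωB97M-V/def2-TZVP//B3LYP-D3(BJ)/def2-SVP in the gas phase that comes to 53.4 kcal/mol. Beside it stands a barrier in electronic energy above the minimum at the reactant end of the path at B3LYP-D3(BJ)/def2-SVP in the gas phase that comes to 49.4 kcal/mol. The blind forecast of 46.0 kcal/mol for the barrier in electronic energy above the minimum at the reactant end of the path at B3LYP-D3(BJ)/def2-SVP in the gas phase came out 3.4 kcal/mol too low.

Do the bonds change together or one after the other? The blind forecast that C1-O6 would change before H3-C3 along the path stays open: the calculation does not settle it. At the transition state, C1-O6 and H3-C3 are about equally far along. Label by label, C1-O6 is half changed at 48% of the stretch of the path in which the bonds change, H3-C3 is half changed at 50% of that stretch, and H3-O2 is half changed at 52% of that stretch.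

The blind forecast that the path would run in one stage holds: along the path the bonds change in one stage.

I follow H3-O2 and C1-O6 once more: at 95% of the stretch of the path in which the bonds change the electronic energy at B3LYP-D3(BJ)/def2-SVP in the gas phase is 30.4 kcal/mol above the minimum at the reactant end of the path, with H3-O2 at 0.99 Å (bond order 0.76), H3-C3 at 1.84 Å (0.07), C1-O6 at 2.29 Å (0.06).

The point at 95% of that stretch is not the path's end: its energy stands 15.4 kcal/mol above the minimum at the product end of the path. The step carries a 15.0 kcal/mol reaction energy in electronic energy between the minima at the two ends of the path at B3LYP-D3(BJ)/def2-SVP in the gas phase.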